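Student: Which bonds have to change on the way through `CCC(=O)[C@H:8]1[C:1](=O)[O:3][C:7]1=C(C)C>>CCC(=O)[CH:8]=[C:7]=C(C)C.O=[C:1]=[O:3]`?

Tutor: Two bonds have to break, C8-C1 and O3-C7, and both belong to one ring. As drawn, from left to right, this step is a loss of carbon dioxide from a 4-alkylidene beta-lactone to an allene. The reactant holds a four-membered ring of C8, C1, O3 and C7. C1 is the carbonyl carbon of that ring and bears an exocyclic oxygen, and O3 is the ring oxygen joining C1 to C7. C8 is a stereocentre and bears one hydrogen and a propanoyl group, whose ketone carbonyl lies outside the ring. C7 bears an exocyclic double bond to a carbon with two methyl groups. On the product side, C8-C7 rises to a double bond, and C1-O3 rises to a double bond as well. One product is the allene, with C7 as its central carbon, C8 at one end with its hydrogen and propanoyl group, and the carbon with the two methyl groups at the other end. The other product is carbon dioxide, built from C1, O3 and the exocyclic oxygen of C1.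

All barriers rest on electronic energies from B3LYP-D3(BJ)/def2-SVP; each barrier stands above the reactant at its lowest located minimum; nothing was optimised in a solvent model: the gas-phase geometries are kept, and the energy in such a model is computed on them as they are. For this step a barrier of 40.3 kcal/mol in the gas phase stands beside one of 38.9 kcal/mol in a conductor-like polarizable continuum model of acetonitrile: the change of medium shifts the barrier by -1.4 kcal/mol. Taking the 60 counted steps of the class together, eight of ten shifts lie from -3.6 kcal/mol to -0.5 kcal/mol, around a median of -2.1 kcal/mol; this step, itself counted, lies within that span. Where a further step of this class comes in, the barrier in the conductor-like model of acetonitrile is estimated as the one in the gas phase less 2.1 kcal/mol, plus or minus 1.6 kcal/mol (so far does the span reach from its median); the margin speaks of the shift alone and leaves open whether the continuum model is right; the margin of this class is larger than half of its median shift (1.6 kcal/mol against 2.1 kcal/mol): in eight of ten counted steps the barrier shifts the same way, by -3.6 kcal/mol at one end and -0.5 kcal/mol at the other. Worked through for this step, 40.3 kcal/mol less 2.1 kcal/mol equals 38.2 kcal/mol, beside 38.9 kcal/mol computed in the conductor-like model of acetonitrile, so that 0.7 kcal/mol lies between the two, inside the margin; with nothing taken off the gap would be 1.4 kcal/mol.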